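I write the step down as drawn: `Cn1c(n(c2c(nc[nH]2)c1=O)C[CH2:5]OC(=O)C)=O.C1(=O)c2ccccc2C([N:7]1[O:4])=O>>n1(c(n(C)c(c2c1[nH]cn2)=O)=O)C[CH:5]OC(C)=O.c1ccc2c(c1)C([N:7](C2=O)[OH:4])=O`.

The forecaster's first thought was that the new oxygen-hydrogen bond should be fairly weak. The forecaster reasoned that the oxyl radical was stabilised by delocalisation onto nitrogen and, mistakenly, that it was held back by its two carbonyl groups, which in fact make it more reactive. As drawn, the step is a hydrogen atom transfer to the phthalimide N-oxyl radical.

Now I look at the bond that must break. I read the substrate as drawn: C5 carries the acetate oxygen, H5 and a second hydrogen, and its remaining neighbour is the carbon on the ring nitrogen. The forecaster judged that the breaking bond should be the stronger of the two. The forecaster expected the acyloxy oxygen to stabilise the carbon radical only modestly. Its lone pair was thought to be tied up with the ester carbonyl. The forecaster argued that the ring nitrogen on the neighbouring carbon would add an unfavourable polar effect, because an electrophilic oxyl should prefer a hydridic hydrogen. The forecaster concluded that the step should be endothermic.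

I move on to the two partners. The forecaster assumed that the flat phthalimide ring would stack on the flat ring system of the substrate. The forecaster expected part of that contact to be lost at the saddle point, since the oxyl oxygen should point at C5 in a nearly linear arrangement. The forecaster concluded that the barrier should come from the endothermicity, the poor polar match and the lost contact.

I turn to the geometry. The forecaster expected a late transition state, with the hydrogen closer to the oxygen in relative terms. The forecaster expected the breaking bond to be stretched well beyond its normal length. The forecaster expected the forming bond to remain clearly longer than its final length.

I go to the calculation now. Gas-phase electronic energy is meant, counted from the partners' complex. Behind both energies and geometries stands the neural network potential OrbMol v2. The potential approximates ωB97M-V with def2-TZVPD. Every electronic energy includes a correction from a small network trained on related steps at the potential's target DFT level.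

I take the height of the step. The hydrogen transfer faces a 30.6 kcal/mol barrier. The blind guess of 19.0 kcal/mol for the barrier lies 11.6 kcal/mol under the calculated value. The barrier is counted from one conformer and arrangement of the partners, and a lower one is not ruled out.

I look at N7-O4 next, the bond between the nitrogen and the oxygen that receives H5. In the calculation it shows N7-O4 at 1.25 Å in the path's first minimum, an N7-O4 distance of 1.33 Å at the saddle and an N7-O4 distance of 1.37 Å at the path's end.

I take the bond that breaks. The computed structures have C5-H5 measuring 1.09 Å at the path's start and a C5-H5 distance of 1.36 Å in the transition state. The forecast of 1.31 Å for C5-H5 is 0.05 Å shorter than the calculated value.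

I finish with the bond that forms. The optimised structures give H5-O4 of length 0.97 Å at the path's end and an H5-O4 distance of 1.18 Å at the saddle point. The guess of 1.19 Å for H5-O4 is 0.01 Å longer than the calculated value. The electronic energies hold no zero-point energy, while a hydrogen moves in this step.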